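`[H]/N=C(\[C:2](N)=[C:6](O)O)[NH2:3]`

The bonds to be made and changed join the labelled atoms C6, N3 and C2 of this step: `[H]/N=C(\[C:2](N)=[C:6](O)O)[NH2:3]>>[H]/N=C1\[C-:2](N)[C:6](O)(O)[NH2+:3]1`. This step is classed by the bonds that change in it: a carbon-nitrogen bond forms and a carbon-carbon double bond becomes a single bond; the other members are steps that start from one molecule, taken from a public data set and computed anew, that share this pattern. Membership goes by the changing bonds and by which of them share an atom, not by what else the molecule bears; the largest member has 10 non-hydrogen atoms. The reactant `[H]/N=C(/[NH2:3])[C:2](N)=[C:6](O)O` is a single open-chain molecule whose backbone runs from N3 through an unlabelled carbon to C2 and on to C6. N3 is an amino nitrogen with two hydrogens, bonded to that unlabelled carbon, which also carries a doubly bonded imine nitrogen with its hydrogen. C2 bears an amino group of its own and is joined by a double bond to C6. C6 carries two hydroxyl groups and no hydrogen. N3 and C6 stand at the two ends of the chain, three bonds apart as drawn. The new bond C6-N3 forms between these ends, and C6-C2 drops to a single bond. The product `[H]/N=C1/[NH2+:3][C:6](O)(O)[C-:2]1N` is a four-membered ring of three carbons and one nitrogen. N3 now has four bonds, to two hydrogens, the unlabelled carbon and C6, and bears a formal positive charge. C2 bears a formal negative charge beside its amino group. C6 now has four single bonds, to its two hydroxyl groups, C2 and N3. On geometries from B3LYP-D3(BJ)/def2-SVP throughout: electronic energies in the gas phase, with barriers from the minimum at the reactant end of the path. Between B3LYP/def2-SVP and B3LYP-D3(BJ)/def2-SVP this step's barrier moves by +0.4 kcal/mol: from 52.3 kcal/mol to 52.7 kcal/mol. The 96 steps of its class computed alike show -0.4 kcal/mol in the median for that change, eight of ten between -1.3 kcal/mol and +0.4 kcal/mol: this step lies at the upper edge of that span. The class's median move is small, -0.4 kcal/mol, so it is the allowance that counts; what carries over to a next step computed alike is the barrier at B3LYP/def2-SVP plus the class's median, with an allowance of 0.9 kcal/mol, as an estimate of the barrier at B3LYP-D3(BJ)/def2-SVP: of the steps counted, eight of ten or more bear that out. If nothing is added, this step's barrier at B3LYP/def2-SVP is 0.4 kcal/mol off the one at B3LYP-D3(BJ)/def2-SVP; the class's median added gives a sum of 51.9 kcal/mol, 0.8 kcal/mol away: within the allowance; for this one step adding the median widens the miss. The 96 steps counted include this step.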